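We start with a pyrrole fused along one edge to a saturated carbocycle, while a methylene bridge runs from the pyrrole nitrogen to a separate cyclohexane: `O=[C:4]([C@H:3]1[CH2:2][CH2:6][C@H:8]([CH2:7]n2c(C)c(C)c3CC(CCc32)(F)F)[CH2:1][CH2:5]1)O`. Both geometries and energies were obtained with a neural network potential named OrbMol v2. On the board we ring the moving part, C8-C6-C2-C3-C5-C1, and leave the fused pair aside, with its methyl groups on the pyrrole and its fluorines on a single carbon of the carbocycle. The methylene C7 hangs from C8, and the carboxylic acid carbon C4 hangs from C3, across the ring from C8. The motion is a cyclohexane ring passing out of its chair. The drawing leaves us some questions. Where do C7 and C4 point at the start? What shape waits at the far minimum? Does the ring's pucker survive at the saddle point? What does the climb cost? In the chair, C7 on C8 is equatorial and C4 on C3 is equatorial. The ring begins as a chair and finishes as a twist-boat. The ring's puckering amplitude reads 0.58 Å in the transition structure, against 0.58 Å in the chair and 0.77 Å in the twist-boat. The potential imitates ωB97M-V in def2-TZVPD. Now we write the energies beside our three points. Gas-phase electronic energy is meant, counted from the first minimum. The forward step costs a 10.4 kcal/mol barrier. The path began from a single initial conformer. The step ends 5.4 kcal/mol above its start. From the twist-boat, we read 5.0 kcal/mol for the reverse step. The opposite chair lies beyond this step and was not calculated.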